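Start with what is drawn in `C=C[C:9](=O)[O:5][CH:3](C)[O:4]O`. C9 is the carbonyl carbon of an acrylate ester, with a vinyl group on one side and the ester oxygen O5 on the other. O5 is bonded to C3, a carbon that also carries a methyl group, a hydrogen and O4. O4 is the inner oxygen of a hydroperoxide group, its partner oxygen bearing the hydrogen. Two oxygens therefore sit on the same carbon, and one of them already holds the acyl group.

The products are acetaldehyde, `C[CH:3]=[O:5]`, and the peracid `C=C[C:9](=O)[O:4]O`. To get there the acyl group has to move from one oxygen to the other. C9-O4 forms. C9-O5 breaks. C3-O4 breaks. C3-O5 rises to a double bond. The four atoms C9, O5, C3 and O4 make up a ring of four at the transition state.

From the structures alone, the forecaster reasoned that a four-membered arrangement with three bonds changing at one saddle point should cost a good deal of energy. It thought of the step as an unassisted acyl migration in the gas phase and expected a barrier of the size usual for that type. On the sequence, the forecaster pictured O4 attacking the carbonyl carbon as the driving motion, so that the new bond to C9 should shorten before the bonds to be cut lengthen. The forecaster thought that the cleavage at C3 would come at the very end, since it releases the aldehyde. The forecaster judged that the transition state should be central, with the new bond advanced and the old ones only starting to stretch. It reasoned that addition would come before fragmentation with a plateau between them, so the path should run in two stages through its one transition state.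

Now to the path itself, with two conventions to fix: charges are IAO charges and bond orders are Wiberg bond orders in the IAO basis, and unless something else is named, an energy here is an electronic energy at B3LYP-D3(BJ)/def2-SVP in the gas phase, and a barrier is counted from the minimum at the reactant end of the path.

Look at the four-atom ring near the reactant end, and in particular at the gap between O4 and the carbonyl carbon: at 1% of the stretch of the path in which the bonds change the electronic energy at B3LYP-D3(BJ)/def2-SVP in the gas phase is 12.1 kcal/mol above the minimum at the reactant end of the path, with C9-O4 at 2.52 Å (bond order 0.01), C9-O5 at 1.37 Å (1.02), C3-O4 at 1.41 Å (0.96).

The next thing to ask is where the top of the path stands. The calculation finds that the transition state lies at 67% of the stretch of the path in which the bonds change. As for the two bonds at C9, at the transition state, C9-O4 is less advanced than C9-O5. The guess that the new bond would be advanced there while the old ones were only starting to stretch does not hold. On the position of the saddle point: the blind forecast that the transition state would be central holds: judged by how far the bond changes have come, the transition state is central.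

How do the three bonds share out the stretch? The calculation finds that C9-O5 is half changed at 56% of the stretch of the path in which the bonds change, that C3-O4 is half changed at 63% of that stretch, and that C9-O4 is half changed at 66% of that stretch. The guess that the new bond would change before the bonds to be cut does not hold for C9-O5, which is half changed first. On the sequence: the blind forecast that C9-O4 would change before C3-O4 along the path stays open: the calculation does not settle it. On the shape of the path: the forecast that the path would run in two stages does not hold: along the path the bonds change in one stage.

Then go to the product end and look at the same three distances, now with the acyl group on O4 and acetaldehyde leaving: at 98% of the stretch of the path in which the bonds change the electronic energy at B3LYP-D3(BJ)/def2-SVP in the gas phase is 28.6 kcal/mol above the minimum at the reactant end of the path, with C9-O4 at 1.40 Å (bond order 0.97), C9-O5 at 2.31 Å (0.04), C3-O4 at 2.30 Å (0.04).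

What remains is the height of the climb. The calculation gives a barrier of 53.6 kcal/mol in electronic energy above the minimum at the reactant end of the path at B3LYP-D3(BJ)/def2-SVP in the gas phase. Beside it stands a barrier of 53.9 kcal/mol in electronic energy above the minimum at the reactant end of the path at ωB97M-V/def2-TZVP//B3LYP-D3(BJ)/def2-SVP in the gas phase. On the height: the blind forecast of 40.0 kcal/mol for the barrier in electronic energy above the minimum at the reactant end of the path at B3LYP-D3(BJ)/def2-SVP in the gas phase came out 13.6 kcal/mol too low.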